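`[CH:1]#[N+:3][O-:7].CC[C:8]#[C:9]C>>CC[c:8]1[o:7][n:3][cH:1][c:9]1C`

`C1CC1[C:1]#[N+:3][O-:7].CC[C:8]#[C:9]C>>CC[c:8]1[o:7][n:3][c:1](C2CC2)[c:9]1C`

Read from left to right, both reactions drawn here are of one class: each is a 1,3-dipolar cycloaddition of a nitrile oxide to an alkyne.

One change separates the two: what sits on C1 of the nitrile oxide, a hydrogen atom in the hydrogen member and a cyclopropyl ring in the cyclopropyl member. Everything else in the drawings is identical. C1 is the nitrile carbon, triple-bonded to N3. N3 carries the positive formal charge, and O7, bonded to N3, carries the negative one. The partner in both members is the same alkyne: C8 and C9 are joined by a triple bond, with an ethyl group on C8 and a methyl group on C9.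

Two bonds form, C1-C9 and O7-C8, and no bond breaks as drawn. Note for later: O7 ends up on the ethyl-bearing carbon and C1 on the methyl-bearing one. C1-N3 and C9-C8, both triple in the reactants, stand as ring bonds in the products.

The changed group sits directly on C1, an atom that gains a bond. Its own link to C1 stays as drawn. Each product is an isoxazole, a ring of five atoms running O7, N3, C1, C9, C8, with no formal charges. It has ethyl on C8, methyl on C9, and hydrogen or cyclopropyl on C1.

No structure is optimised anew for either level: the geometries are those of B3LYP-D3(BJ)/def2-SVP; either member's barrier starts from the separated molecules; every barrier below is an electronic energy in the gas phase; no lower barrier is named where the two lie within 1.0 kcal/mol.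

At B3LYP-D3(BJ)/def2-SVP, the hydrogen member has a barrier of 13.6 kcal/mol and the cyclopropyl member one of 12.1 kcal/mol; the cyclopropyl member's is the lower by 1.5 kcal/mol.

At ωB97M-V/def2-TZVP one finds a barrier of 17.7 kcal/mol for the hydrogen member and of 16.1 kcal/mol for the cyclopropyl member: the cyclopropyl member has the lower barrier, by 1.6 kcal/mol.

With the change of level the hydrogen member's barrier moves by +4.1 kcal/mol and the cyclopropyl member's by +4.0 kcal/mol; with its sign, as the cyclopropyl member's barrier less the hydrogen member's, the gap reads -1.5 kcal/mol and then -1.6 kcal/mol: a move of 0.1 kcal/mol.

For the 101 pairs counted in this class, which 82 reactions make up, barriers move by 4.2 kcal/mol in the median, gaps by 0.3 kcal/mol, each taken without its sign; in eight of ten pairs the gap moves by 0.8 kcal/mol at most; where the gap is called at B3LYP-D3(BJ)/def2-SVP, in 51 pairs, the order holds at ωB97M-V/def2-TZVP in 43, turns in none and is too close to call in 8; the count takes in this pair too.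

If a further pair of this class is in question, the gap at B3LYP-D3(BJ)/def2-SVP stands for the gap at ωB97M-V/def2-TZVP, give or take 0.8 kcal/mol in eight cases of ten; a single barrier is another matter: its median move, 4.2 kcal/mol, is at least twice the gap's, 0.3 kcal/mol; none of these numbers says how accurate either level is.

This pair's own move of the gap, 0.1 kcal/mol, lies within the 0.8 kcal/mol that covers eight cases of ten; the pair's order holds: the cyclopropyl member has the lower barrier at B3LYP-D3(BJ)/def2-SVP and at ωB97M-V/def2-TZVP.

How often such an estimate holds was counted on some computed cases of the class; for further cases it may hold less often.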